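`C[C:8]#[N+:9][S-:4].CC(=O)c1ccc([C:1]#[CH:3])cc1`

Two bonds have to be made: C8-C3 forms between the carbon end of a three-atom chain and the terminal carbon of an alkyne, and S4-C1 forms between the sulfur end of that chain and the internal alkyne carbon. No bond breaks. C8-N9 and C3-C1, each a triple bond as drawn in the reactants, lose bond order and stay in the product as bonds of the new ring. The whole change is written `C[C:8]#[N+:9][S-:4].CC(=O)c1ccc([C:1]#[CH:3])cc1>>CC(=O)c1ccc(-[c:1]2[s:4][n:9][c:8](C)[cH:3]2)cc1`.

One molecule, `C[C:8]#[N+:9][S-:4]`, is that chain. C8 carries a methyl group and is triply bonded to N9, which bears a formal positive charge; N9 is bonded to S4, which bears a formal negative charge. The other molecule, `CC(=O)c1ccc([C:1]#[CH:3])cc1`, is a benzene ring with an ethynyl group and an acetyl group para to each other. C3 is the terminal alkyne carbon and carries a hydrogen. C1 is the internal alkyne carbon and is bonded directly to the benzene ring. The acetyl group stands on the opposite ring carbon, and none of its atoms is among the atoms whose bonds change.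

The product, `CC(=O)c1ccc(-[c:1]2[s:4][n:9][c:8](C)[cH:3]2)cc1`, holds a new five-membered ring, an isothiazole, and is drawn without formal charges. Around that ring run C1, S4, N9, C8 and C3. C8 keeps its methyl group, which now stands on the ring carbon next to N9. C3 keeps its hydrogen and lies between C8 and C1. C1 stands next to S4 and keeps the benzene ring, joined to the new ring by a single bond. The acetyl group stays para on the benzene ring, as drawn in the alkyne.

A card of this reaction's class is counted over 41 reactions that we have computed ourselves, each with a path that joins its two ends; each is, as drawn, a 1,3-dipolar cycloaddition of a nitrile sulfide to an alkyne; all of them are computed here along the path that bonds the substituted carbon of the alkyne to the sulfur end of the dipole, and pair a nitrile sulfide with a terminal alkyne; this reaction, of which the same holds, is not among them. The level is ωB97M-V/def2-TZVP//B3LYP-D3(BJ)/def2-SVP in the gas phase, the energies are electronic, and a barrier counts from the separated molecules. On the card the middle eight tenths of the barriers run from 5.6 kcal/mol to 11.5 kcal/mol, around a median of 8.4 kcal/mol: that median is the estimate for this reaction. Tried on its own members, each left out in turn, the median of the others misses the calculated barrier by 1.9 kcal/mol on the mean; 44% of these estimates lie within two kcal/mol. This reaction's calculated barrier is 11.4 kcal/mol. This barrier lies at the upper edge of the span in which eight of ten of the card's barriers lie. The estimate came out 3.0 kcal/mol too low, a miss larger than the card's mean error of 1.9 kcal/mol. At the saddle point, for C8-C3 the card's middle eight tenths run from 2.16 Å to 2.36 Å; the median of all, 2.24 Å, is the estimate; the calculated length, 2.23 Å, lies 0.01 Å from it; for S4-C1 the card's middle eight tenths run from 2.71 Å to 3.32 Å; the median of all, 2.85 Å, is the estimate; the calculated length, 2.97 Å, lies 0.12 Å from it. S4-C1 is the longer of the two forming bonds in the card's estimate and in the calculation alike. Judged by how far the bond changes have come, the transition state is early.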